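I begin with the drawing. Here is the step as drawn: `[C@@H](C)(c1ccc(cc1)F)/N=C(/Nc1cc(c([c:6]c1)N(C(c1ccccc1F)=O)C[CH:8]=[CH2:1])C#N)S>>c1cc(C(=O)N2C[CH:8][CH2:1][c:6]3c2c(C#N)cc(c3)N/C(=N/[C@H](C)c2ccc(F)cc2)S)c(F)cc1` C6 is an aryl carbon with an open valence, and it bears no hydrogen. One ring neighbour of C6 carries the amide nitrogen. The next ring carbon beyond that one carries the cyano group. The amide nitrogen also bears the fluorobenzoyl carbonyl and an allyl group. In that allyl group, C8 is the inner alkene carbon and C1 is the terminal methylene. So I commit: C1-C6 forms, and C1-C8 turns into a single bond. In the product the radical center sits on C8. The change drawn is an attack of an aryl radical on an allyl group that makes a six-membered ring.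

The forecaster reasoned that the aryl radical would be highly reactive. It reasoned that the transition state should be early, with a long forming bond. The forecaster expected the tether to pull that bond slightly shorter than in an intermolecular addition. The forecaster thought that bending the tether would cost some energy. It assumed that freezing the allyl rotations would add a free-energy penalty.

I turn to the geometry. C1-C8 is a double bond as drawn, and the calculation yields C1-C8 measuring 1.32 Å at the path's start. How long are C1-C6 and C1-C8 at the saddle point? The optimised structure shows C1-C6 of length 2.34 Å at the saddle point, next to a C1-C8 distance of 1.35 Å at the transition state. The forecast of 2.30 Å for C1-C6 turned out 0.04 Å too short. The closed ring shows C1-C6 of length 1.51 Å at the path's product end and a C1-C8 distance of 1.49 Å at the path's end.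

What is the barrier? For the energies, values are gas-phase free energy (low modes treated after Grimme, at 298 K and 1 atm), counted from the minimum on the reactant side. Behind both geometries and energies stands OrbMol v2, which is a neural network potential. The step needs a 4.2 kcal/mol barrier. The blind forecast of 8.0 kcal/mol for the barrier ended up 3.8 kcal/mol too high. Where does the step land? I find a -38.3 kcal/mol reaction energy, between the minima at either end. The path began from one starting conformer. The potential was fitted to ωB97M-V with def2-TZVPD.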